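`CN(C)[CH2:2][CH2:1][Se@@:6](C)=[O:4]`

The question: how do H2-O4, H2-C2 and C1-Se6 differ between the two sides of this step, and what does the calculation make of those two sides? The step as drawn is `CN(C)[CH2:2][CH2:1][Se@@:6](C)=[O:4]>>CN(C)[CH:2]=[CH2:1].C[Se:6][OH:4]`. The step drawn here, read from left to right, is a selenoxide syn elimination. The left side is one molecule, `CN(C)[CH2:2][CH2:1][Se@@:6](C)=[O:4]`, a two-carbon chain that joins C2 to C1. C2 bears the dimethylamino group and H2, one of its two hydrogens. C1 bears the selenium atom Se6, which is drawn as a stereocentre and carries a methyl group and the oxygen atom O4. The right side is two molecules. The first, `[CH2:1]=[CH:2]N(C)C`, is an alkene with the dimethylamino group on C2 and a methylene end at C1. The second, `C[Se:6][OH:4]`, is a chain of a methyl group, Se6, O4 and H2. The bond H2-O4 forms, while H2-C2 and C1-Se6 break. C2-C1 rises to a double bond. The selenium-oxygen bond is drawn double on the left and single on the right. A reaction energy here is the product side's energy less the reactant side's, taken between the separate, relaxed molecules of the two sides; energies, geometries and harmonic frequencies alike come from B3LYP-D3(BJ)/def2-SVP, gas phase; in this class one molecule becomes two. The electronic reaction energy of this step, -3.3 kcal/mol, becomes -5.4 kcal/mol with zero-point energy: the correction amounts to -2.1 kcal/mol. The correction is a change in zero-point energy, the energy that every vibration keeps even at absolute zero: two molecules made from one have fewer vibrations together than the one had. Whatever the class, over 8,144 computed steps in which one molecule becomes two, the largest with 24 non-hydrogen atoms, -3.8 kcal/mol is the median correction, and from -5.0 kcal/mol to -2.4 kcal/mol lie four in five; where no class is known, take 3.8 kcal/mol off the electronic reaction energy and keep a margin of 1.4 kcal/mol. For the 106 steps counted in this class alone the correction has a median of -2.3 kcal/mol and spans -2.7 kcal/mol to -1.9 kcal/mol in four cases of five; this step lies inside that range. On a further step of the class the estimate of the reaction energy with zero-point energy is its electronic reaction energy less 2.3 kcal/mol, give or take 0.4 kcal/mol, that range's farthest reach from its median; what the margin covers is the correction's spread, not the error of a reaction energy. On this step, by the count of molecules alone, -3.3 kcal/mol less 3.8 kcal/mol gives -7.1 kcal/mol, 1.7 kcal/mol from the computed -5.4 kcal/mol: outside the count's margin of 1.4 kcal/mol. By the class's rule the estimate is -3.3 kcal/mol less 2.3 kcal/mol, or -5.6 kcal/mol: a gap of 0.2 kcal/mol to the computed -5.4 kcal/mol, inside that rule's margin of 0.4 kcal/mol; of the two the class's rule lands nearer.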